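Take the step as drawn, `[CH2:6]=[CH:7]COc1c(C)c2c(c([c:1]1)O)C1(CCCCC1)O[C@H](C)[C@H]2C>>C1CCCC2(C1)O[C@@H]([C@H](c1c2c([c:1]2c(c1C)OC[CH:7][CH2:6]2)O)C)C`: you have to make one bond, C6-C1, and you break none outright, while C6-C7, the double bond of the allyl group, becomes a single bond. Where do these atoms sit? C1 is the carbon of the benzene ring that bears no hydrogen or substituent, and it is the radical centre of the reactant. One neighbour of C1 carries the hydroxyl group; the other carries the oxygen that bears the allyl group. Walk outward from that oxygen and you meet a methylene group, then C7, then the terminal carbon C6. The rest of the benzene ring carries a methyl group and a fused oxygen-containing ring with a spiro cyclohexane. So the new bond joins the tip of the chain to C1, and in the product the unpaired electron stands on C7. The reaction is a six-membered ring closure by an aryl radical on an allyl group.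

What does the transition state look like? How long is the new bond there, and how long is C6-C7? The computation finds C6-C1 at 2.31 Å at the saddle point, beside C6-C7 of length 1.35 Å at the saddle point. For comparison, the reactant has a C6-C7 distance of 1.32 Å at the reactant end. On the product side you find C6-C1 at 1.51 Å at the product end, beside a C6-C7 separation of 1.48 Å at the path's product end.

Now, what is the barrier? A neural network potential named OrbMol v2 supplied energies and coordinates. For the energies, the zero is the starting minimum, in gas-phase electronic energy. This step has a barrier of 6.9 kcal/mol. And where does the step finish? It comes with a reaction energy of -38.9 kcal/mol from the first minimum to the last. The path began from a single starting conformer. The potential mimics ωB97M-V/def2-TZVPD.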